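Bonds to make and break, by label, in `[BH3-:9][NH3+:8].C[C:1](C)=[N:6]c1cccc(F)c1>>[BH2:9][NH2:8].C[CH:1](C)[NH:6]c1cccc(F)c1`: H8-N6 and H9-C1 form, H8-N8 and B9-H9 break. As drawn, from left to right, this step is a transfer of two hydrogens from an amine borane to an imine.

One partner is the amine borane `[BH3-:9][NH3+:8]`: boron B9 joined to nitrogen N8 by a single bond, three hydrogens on each of the two atoms, a formal minus charge on B9 and a formal plus charge on N8. H9 is one of the three hydrogens on B9, and H8 is one of the three on N8. The other partner is the imine `C[C:1](C)=[N:6]c1cccc(F)c1`. Its C1 carries two methyl groups and a double bond to N6. N6 carries a phenyl ring, and that six-membered ring has one fluorine, meta to the ring carbon bonded to N6. Neither C1 nor N6 bears a hydrogen in the imine.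

Each hydrogen has its own destination: H8 goes from N8 to N6, H9 from B9 to C1. C1-N6 drops to a single bond. New in the amine `C[CH:1](C)[NH:6]c1cccc(F)c1`: C1 now bears the former H9 beside its two methyl groups and N6, and N6 bears the former H8 beside C1 and the ring. The other product is `[BH2:9][NH2:8]`, with two hydrogens on B9, two on N8, and neither formal charge. B9-N8 is drawn as a single bond on both sides of the arrow. The ring, its fluorine and the two methyl groups keep all their bonds as drawn.

Barriers from the separated molecules, in electronic energy, in the gas phase, on geometries optimised at B3LYP-D3(BJ)/def2-SVP. 5.3 kcal/mol at B3LYP-D3(BJ)/def2-SVP, 12.6 kcal/mol at ωB97M-V/def2-TZVP: this step's barrier moves by +7.3 kcal/mol between the two. Among the 52 steps of its class computed alike the median move is +7.1 kcal/mol; between +6.5 kcal/mol and +8.6 kcal/mol lie eight of ten: this step lies inside that span. For a next step of this class computed alike: add the class's median to the barrier at B3LYP-D3(BJ)/def2-SVP and allow for 1.5 kcal/mol: in eight of ten or more of these steps the sum lay that near the barrier at ωB97M-V/def2-TZVP. For this step the sum is 12.4 kcal/mol and the barrier at ωB97M-V/def2-TZVP 12.6 kcal/mol: 0.2 kcal/mol apart, within the allowance; with nothing added the two barriers lie 7.3 kcal/mol apart; this step is one of the 52 steps counted.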